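`O=[c:5]1[o:2][c:1](-c2ccc(Cl)cc2)[n:7][s:9]1>>O=[C:5]=[O:2].Clc1ccc([C:1]#[N+:7][S-:9])cc1`

`C[Si](C)(C)C[c:1]1[n:7][s:9][c:5](=O)[o:2]1>>C[Si](C)(C)C[C:1]#[N+:7][S-:9].O=[C:5]=[O:2]`

Each of the two reactions drawn here, read from left to right, is a loss of carbon dioxide from a 1,3,4-oxathiazol-2-one to a nitrile sulfide.

The single change between the two structures lies on C1: the 4-chlorophenyl member carries a benzene ring there, with a chlorine atom para to the point of attachment, and the (trimethylsilyl)methyl member carries a methylene carbon bonded to a silicon atom that bears three methyl groups. Apart from that group, the two reactants are the same molecule: a five-membered ring of C1, O2, C5, S9 and N7, in which C5 also bears an exocyclic carbonyl oxygen. In both reactions C1-O2 and S9-C5 break, and no bond forms. The varied group stands directly on a reacting atom, C1, which loses its bond to O2. The silicon atom is separated from C1 by the methylene carbon, the chlorine atom by the benzene ring. C5-O2 rises to a double bond, and C5, O2 and the carbonyl oxygen depart as carbon dioxide. The second product keeps the varied group on C1 and is a nitrile sulfide, the chain C1, N7, S9, drawn with a triple bond between C1 and N7, a positive charge on N7 and a negative charge on S9.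

A gap is called only where it is larger than 1.0 kcal/mol; all barriers here are electronic energies from one level, B3LYP-D3(BJ)/def2-SVP; a barrier means, for both members, the height above the reactant at its lowest located minimum; both media are asked on one set of geometries, optimised in the gas phase. In the gas phase the calculation gives 34.2 kcal/mol for the 4-chlorophenyl member and 30.8 kcal/mol for the (trimethylsilyl)methyl member, a gap of 3.4 kcal/mol with the (trimethylsilyl)methyl member as the lower. The 4-chlorophenyl member comes to a barrier of 33.7 kcal/mol in a conductor-like polarizable continuum model of toluene, the (trimethylsilyl)methyl member to one of 29.2 kcal/mol: the two lie 4.5 kcal/mol apart, and the (trimethylsilyl)methyl member has the lower barrier. Going from the gas phase to the conductor-like model of toluene, the barrier of the 4-chlorophenyl member moves by -0.5 kcal/mol, that of the (trimethylsilyl)methyl member by -1.6 kcal/mol: the gap (the (trimethylsilyl)methyl member's barrier less the 4-chlorophenyl member's) goes from -3.4 kcal/mol to -4.5 kcal/mol and so moves by 1.1 kcal/mol. Over 189 counted pairs, made of 157 reactions of this class, a single barrier moves by a median of 0.5 kcal/mol, the gap of a pair by a median of 0.3 kcal/mol, signs left aside; eight of ten gaps keep within 0.6 kcal/mol; 73 of the pairs have a gap that is called in the gas phase: in the conductor-like model of toluene the order is kept in 63 of these, turned round in none and too close to call in 10; the count holds this pair too. Turning to a further pair of the class, the gap in the gas phase stands for the gap in the conductor-like model of toluene, give or take 0.6 kcal/mol in eight cases of ten; a single barrier moves further, though by less than twice as much: 0.5 kcal/mol in the median against 0.3 kcal/mol; how true the continuum model is lies outside these numbers. Worked on this pair: a move of 1.1 kcal/mol, beyond the 0.6 kcal/mol that eight of ten keep; the order of the two holds, with the (trimethylsilyl)methyl member the lower in the gas phase as in the conductor-like model of toluene.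

How often such an estimate holds was counted on some computed cases of the class; for further cases it may hold less often.

On the same geometries the more reliable ωB97M-V/def2-TZVP gives gas-phase barriers of 42.0 kcal/mol for the 4-chlorophenyl member and 36.7 kcal/mol for the (trimethylsilyl)methyl member.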